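`Cn1cnc(COC(=O)N[C@H]2CC[c:5]3c2c(Cl)n(C)[c:3]3[C:6](=[O:2])[NH:7][c:1]2ccc(F)c(Cl)c2)n1`

We begin at C6-N7, the bond joining the carbonyl carbon C6 to the amide nitrogen N7 in this molecule: `Cn1cnc(COC(=O)N[C@H]2CC[c:5]3c2c(Cl)n(C)[c:3]3[C:6](=[O:2])[NH:7][c:1]2ccc(F)c(Cl)c2)n1`. The motion is a turn about the carbon-nitrogen bond in an N-aryl amide. Four atoms frame the motion: O2 and C3 on C6, and H7 and C1 on N7. On the carbon side, C3 belongs to a pyrrole ring, flanked by the ring nitrogen with its methyl group and by C5, a fusion carbon of the carbocycle that carries the carbamate arm, with a triazole at its far end. On the nitrogen side, C1 opens a benzene ring bearing chlorine and fluorine on its far edge. Energies and geometries stem from OrbMol v2, which is a neural network potential. The drawing leaves several matters open, and we put them on the board. Which atom sits on the side of O2 before and after the turn? How far do the torsion angles travel? Does C6-N7 stretch on the way up? Does N7 fold as it turns? Do C6-O2 and C6-C3 respond? Does the pyrrole stay put? Does the benzene ring stay put? How tall is the barrier, and how far apart are the two minima?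

We take the ends first. The side of O2 is held by C1 in the form it leaves and by H7 in the form it reaches. The torsion angle O2-C6-N7-H7 passes from about 170° in the form it leaves to 72° at the saddle and to about 5° in the form it reaches. The torsion angle O2-C6-N7-C1 moves from about 0° in the form it leaves to -59° at the saddle point and to about -155° in the form it reaches. Now we stop at the saddle and look around it. At the transition state C1 and H7 straddle the carbonyl plane and lean toward O2. At the saddle point C6-N7 measures 1.45 Å; it is 1.37 Å in the form it leaves and 1.38 Å in the form it reaches. In the form it leaves the total of the bond angles around N7 is 360°, at the transition state about 340°, in the form it reaches 358°. Next we read the two other bonds at C6. In the form it leaves C6-O2 is 1.22 Å, at the transition state 1.21 Å, in the form it reaches 1.22 Å. C6-C3 moves from 1.47 Å in the form it leaves to 1.44 Å at the saddle point and to 1.47 Å in the form it reaches. Then we look outward to the rings. The group joined through C3-C6 turns as well. The departure from flat about C3-C6 is about 25° in the form it leaves, about 10° at the saddle point and about 35° in the form it reaches. A turn about N7-C1 comes with the motion. OrbMol v2 approximates ωB97M-V with def2-TZVPD. Now we turn to the energies. Barriers count from the starting form, in gas-phase electronic energy, except where stated. We write a barrier of 12.1 kcal/mol in electronic energy on the board. The barrier rests on one initial conformer. The second minimum sits 2.9 kcal/mol above the first in electronic energy. We add 9.2 kcal/mol in electronic energy for the reverse step beside it. A second column on the board carries a barrier of 11.8 kcal/mol in free energy (298 K, one atmosphere, low modes treated after Grimme). In free energy at 298 K, end minus start is 2.7 kcal/mol. Just one of the two ways over the top was followed.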